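Let us start with what stands on the whiteboard. One partner is `CC[C:6](C)=[N+:4]=[N-:8]`: C6 carries a methyl and an ethyl group and is doubly bonded to N4, which bears the formal positive charge, and N4 is doubly bonded to the terminal N8, which bears the formal negative charge. The other partner is `CC[C:7]#[CH:9]`: a triple bond between C7 and C9, with an ethyl group on C7 and a lone hydrogen on C9. The product we draw is `CC[C@@:6]1(C)[N:4]=[N:8][C:7](CC)=[CH:9]1`.

We read the changes off the drawings. C6-C9 forms, and N8-C7 forms. C6-N4 drops to a single bond. C9-C7 is triple in the alkyne and is drawn double in the product. C6 ends up with four different neighbours, so it becomes a stereocentre. The ethyl-bearing C7 ends up next to nitrogen, and the hydrogen-bearing C9 next to the quaternary carbon. At the saddle point the reacting atoms form a ring of five atoms: C6, N4, N8, C7 and C9.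

Now the questions we want to put. How high is the barrier for bringing these two molecules through that ring? And how does the number differ once we keep the structures and change the level? The saddle point and the minima on both sides are optimised at B3LYP-D3(BJ)/def2-SVP, and every other level is a single point on those structures. A word on bookkeeping: energies are given in electronic energy at B3LYP-D3(BJ)/def2-SVP in the gas phase, unless something else is named, and a barrier is counted from the separated molecules.

At the geometry's own level we have a barrier of 8.9 kcal/mol in electronic energy above the separated molecules at B3LYP-D3(BJ)/def2-SVP in the gas phase. Beside it stands a reaction energy of -57.1 kcal/mol in electronic energy between the separate, relaxed molecules of the two sides at B3LYP-D3(BJ)/def2-SVP in the gas phase.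

We take one functional after another, and within each one basis set after another. The next entry is a barrier of 10.5 kcal/mol in electronic energy above the separated molecules at M06-2X/6-31G(d)//B3LYP-D3(BJ)/def2-SVP in the gas phase. For the shift, set against B3LYP-D3(BJ)/def2-SVP, M06-2X/6-31G(d)//B3LYP-D3(BJ)/def2-SVP raises the barrier, counted from the separated molecules, by 1.7 kcal/mol, both in electronic energy in the gas phase. With the other basis set the calculation gives a barrier of 13.6 kcal/mol in electronic energy above the separated molecules at M06-2X/def2-TZVP//B3LYP-D3(BJ)/def2-SVP in the gas phase. Here set against B3LYP-D3(BJ)/def2-SVP, M06-2X/def2-TZVP//B3LYP-D3(BJ)/def2-SVP raises the barrier, counted from the separated molecules, by 4.8 kcal/mol, both in electronic energy in the gas phase.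

Then the remaining pair. We write down a barrier of 11.7 kcal/mol in electronic energy above the separated molecules at ωB97X-D/def2-SVP//B3LYP-D3(BJ)/def2-SVP in the gas phase. In this case set against B3LYP-D3(BJ)/def2-SVP, ωB97X-D/def2-SVP//B3LYP-D3(BJ)/def2-SVP raises the barrier, counted from the separated molecules, by 2.9 kcal/mol, both in electronic energy in the gas phase. The final entry on the board is a barrier of 14.1 kcal/mol in electronic energy above the separated molecules at ωB97X-D/def2-TZVP//B3LYP-D3(BJ)/def2-SVP in the gas phase. Set against B3LYP-D3(BJ)/def2-SVP, ωB97X-D/def2-TZVP//B3LYP-D3(BJ)/def2-SVP raises the barrier, counted from the separated molecules, by 5.3 kcal/mol, both in electronic energy in the gas phase.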